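Which groups sit on the reacting atoms of `CC(=O)[C:4]#[N+:2][O-:9].C[C:8]#[CH:3]>>CC(=O)[c:4]1[n:2][o:9][c:8](C)[cH:3]1`?

The step drawn here, read from left to right, is a 1,3-dipolar cycloaddition of a nitrile oxide to an alkyne.

In `CC(=O)[C:4]#[N+:2][O-:9]` an acetyl group sits on C4, and C4 is triply bonded to N2; N2 bears a formal positive charge and carries O9, which bears a formal negative charge. In `[CH:3]#[C:8]C` a methyl group sits on C8, a hydrogen sits on C3, and C3 and C8 are triply bonded.

Which bonds are new? C4-C3 forms between the acetyl-bearing carbon and the hydrogen-bearing end of the alkyne. O9-C8 forms between the oxygen and the methyl-bearing end.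

What do these bonds make? `CC(=O)[c:4]1[cH:3][c:8](C)[o:9][n:2]1` has a ring of five atoms, C4, N2, O9, C8 and C3, with no formal charge on N2 or O9. C4-N2 and C3-C8, triple in the reactants, are double in this ring.

A solvent model enters by single points alone, on the geometries optimised in the gas phase; barriers are heights above the separated molecules; barriers are told in electronic energy, at B3LYP-D3(BJ)/def2-SVP.

The barrier of this step is 5.2 kcal/mol in the gas phase, 7.7 kcal/mol in a conductor-like polarizable continuum model of acetonitrile, a shift of +2.5 kcal/mol with the change of medium.

Across the 285 steps counted in this class, eight of ten shifts lie from +1.1 kcal/mol to +2.9 kcal/mol, around a median of +2.0 kcal/mol; this step is one of the counted; it lies within that span.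

Should a further step of the class come up, add 2.0 kcal/mol to the value in the gas phase, and the result estimates that step's barrier in the conductor-like model of acetonitrile; the margin that goes with the estimate is 0.9 kcal/mol, the farthest that the span runs from its median; no error of a continuum model is in that margin, only the spread of the shift.

With this step's own numbers the rule reads 5.2 kcal/mol plus 2.0 kcal/mol, or 7.2 kcal/mol; in the conductor-like model of acetonitrile the calculation finds 7.7 kcal/mol; the two lie 0.5 kcal/mol apart, inside the margin; the barrier in the gas phase, left as it is, lies 2.5 kcal/mol from the value computed in the conductor-like model of acetonitrile.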